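Start with the drawing, `[BH3-:3][NH3+:5].CC[N:6]=[C:9](C)C>>[BH2:3][NH2:5].CC[NH:6][CH:9](C)C`: on the imine, N6 carries an ethyl group and C9 carries two methyl groups, and on the amine borane, B3 and N5 carry only hydrogens. As drawn, from left to right, this step is a transfer of two hydrogens from an amine borane to an imine. The amine borane is drawn with a negative charge on B3 and a positive charge on N5, and its product is drawn neutral. In the imine, N6 and C9 start with no hydrogen. H5 passes from N5 to N6: H5-N5 breaks and H5-N6 forms. H3 passes from B3 to C9: B3-H3 breaks and H3-C9 forms. C9-N6 drops to a single bond. In the product amine, N6 bears the former H5, the ethyl group and C9, and C9 bears the former H3 and both methyl groups. The zero of every barrier is the separated molecules; a solvent model enters by single points alone, on the geometries optimised in the gas phase; every barrier here is an electronic energy at B3LYP-D3(BJ)/def2-SVP. In the gas phase this step's barrier is 3.6 kcal/mol; in a conductor-like polarizable continuum model of acetonitrile it is 13.4 kcal/mol, and the shift is +9.8 kcal/mol. Looking at all 117 counted steps of this class, the barrier shifts by a median of +9.4 kcal/mol, in eight of ten steps by +6.9 kcal/mol to +11.1 kcal/mol; this step, itself counted, lies within that span. Turning to a further step of this class, the class's rule gives that step's barrier in the conductor-like model of acetonitrile as the one in the gas phase plus 9.4 kcal/mol, the margin being 2.5 kcal/mol, the farthest that the span runs from its median; such a margin leaves the continuum model's own error aside. With this step's own numbers the rule reads 3.6 kcal/mol plus 9.4 kcal/mol, or 13.0 kcal/mol, beside 13.4 kcal/mol computed in the conductor-like model of acetonitrile; the gap, 0.4 kcal/mol, lies inside the margin; the barrier in the gas phase, left as it is, lies 9.8 kcal/mol from the value computed in the conductor-like model of acetonitrile. B3LYP-D3(BJ)/def2-SVP puts this step's gas-phase barrier too low: on the same geometries ωB97M-V/def2-TZVP gives 11.0 kcal/mol.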